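A: Start with the drawing. The reactant `C[C:5]1(O)[NH:3][C:1](=O)[CH2:9]1` is a four-membered ring: C5, N3, C1 and C9. C5 carries a methyl group and a hydroxyl group, C1 carries the ring's carbonyl oxygen, and C9 is a methylene.

B: And the products?

A: Two fragments, `[H]/[N:3]=[C:5](/C)O` and `O=[C:1]=[CH2:9]`. C5-C9 breaks and N3-C1 breaks. C5-N3 rises to a double bond, and C9-C1 rises to a double bond. The ring is cut across two opposite sides.

B: At the saddle point the reacting atoms are the same four, a ring of four atoms. Before anything is calculated for this molecule, what can stand in for it?

A: A set of related reactions, described in the two statements below.

What makes these reactions one class: C5-C9 and N3-C1 break, and C9-C1 and C5-N3 change their bond order; one reactant molecule; the RGD1 data set, computed anew at B3LYP-D3(BJ)/def2-SVP. Nothing else is shared by rule. The numbers of the class are counted over the 40 reactions of this class from the RGD1 data set that we have computed anew, each with a path of our own that joins its two ends.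

A: Then geometry comes next. How stretched are the two breaking bonds at the saddle points of that set?

B: The spread is what the statistics offer. For one bond there is a 90th-percentile C5-C9 length of 2.57 Å at the transition states of the class. For the other there is a 10th-percentile N3-C1 length of 1.61 Å, and at the other end a 90th-percentile N3-C1 length of 2.51 Å.

A: What does that say for our ring when it is left out of the count?

B: For the carbon-carbon bond, the class card's estimate of 1.85 Å for C5-C9 at the transition state, made without this reaction, came out 0.53 Å too short. For the nitrogen-carbon bond, the class card's estimate of 2.26 Å for N3-C1 at the transition state, made without this reaction, came out 0.75 Å too long.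

A: The optimised saddle point itself has 2.38 Å for C5-C9 and 1.51 Å for N3-C1 at the transition state.

B: Which of the two bonds has come further there? Lengths of different bond types are awkward to set side by side.

A: A note on the measure: bond orders are Wiberg bond orders in the IAO basis, at B3LYP-D3(BJ)/def2-SVP. By that measure, C5-C9 is further along than N3-C1 at the transition state. As for where it lies along the path, the saddle point is central.

B: Now the height. Under which convention do we speak?

A: For the energies, what follows is electronic energy at ωB97M-V/def2-TZVP on geometries from B3LYP-D3(BJ)/def2-SVP in the gas phase wherever nothing else is named, with each barrier counted from the minimum at the reactant end of the path.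

B: Then the anchor. The set shows a median barrier of the class of 51.0 kcal/mol in electronic energy above the minimum at the reactant end of the path. Its upper region is marked by a 90th-percentile barrier of the class of 75.7 kcal/mol.

A: That median is not this reaction's barrier. How high does the card place this reaction?

B: In the outcome, the class card's estimate of 51.8 kcal/mol for the barrier in electronic energy above the minimum at the reactant end of the path at ωB97M-V/def2-TZVP//B3LYP-D3(BJ)/def2-SVP in the gas phase, made without this reaction, came out 4.3 kcal/mol too high.

A: How reliable is such a figure across the set?

B: The test of the card yields a mean absolute error of 11.5 kcal/mol for the card's own estimate of the barrier in electronic energy (the median of the other members), each member left out in turn. Counted another way, for 5% of the members the left-out estimate lies within two kcal/mol of the calculated barrier.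

A: And what does the fragmentation cost from end to end?

B: The two minima are separated by a reaction energy of 22.0 kcal/mol in electronic energy between the minima at the two ends of the path at ωB97M-V/def2-TZVP//B3LYP-D3(BJ)/def2-SVP in the gas phase.

A: One number is still open. The path over this four-atom saddle point has a 47.5 kcal/mol barrier in electronic energy above the minimum at the reactant end of the path at ωB97M-V/def2-TZVP//B3LYP-D3(BJ)/def2-SVP in the gas phase.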